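The groups on the reacting atoms stand in the drawn reaction: `[CH2:4]=[O+:9][O-:7].Brc1ccc(C[OH:5])cc1>>Brc1ccc(C[O:5][CH2:4][O:9][OH:7])cc1`.

The step drawn here, read from left to right, is an addition of the O-H bond of a single water or alcohol molecule across a carbonyl oxide, computed in the gas phase.

In the carbonyl oxide `[CH2:4]=[O+:9][O-:7]`, C4 carries two hydrogen atoms and a double bond to O9. O9 bears the formal positive charge and a single bond to O7, the terminal oxygen with the formal negative charge. The alcohol `[OH:5]Cc1ccc(Br)cc1` is a benzene ring with a bromine atom on one carbon and, para to it, a methylene group. That methylene carbon carries O5, and O5 carries H5. The product `[OH:7][O:9][CH2:4][O:5]Cc1ccc(Br)cc1` is one neutral molecule, with a chain running from the methylene carbon through O5, C4, O9 and O7 to H5. In it, C4 has two hydrogen atoms and two oxygen neighbours, O5 and O9, and the end of the chain is a hydroperoxy group. Two bonds are new on the product side: C4-O5, which joins the two reactants, and O7-H5. O5-H5 is lost, as H5 passes from O5 to O7. C4-O9 drops to a single bond, and O9 and O7 carry the formal charges on the reactant side alone.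

Only the level of the energy changes: the geometries are those of B3LYP-D3(BJ)/def2-SVP; a reaction energy is the difference between the separate, relaxed molecules of the two sides; the comparison is of electronic energies in the gas phase. From B3LYP/def2-SVP to B3LYP-D3(BJ)/def2-SVP this step's reaction energy goes from -51.0 kcal/mol to -56.0 kcal/mol: a shift of -5.0 kcal/mol. Over 95 counted steps of this class, the shift has a median of -4.5 kcal/mol, eight of ten from -6.9 kcal/mol to -2.8 kcal/mol; among those counted, this step lies inside that span. For a further step in this class, the class's rule gives its reaction energy at B3LYP-D3(BJ)/def2-SVP as the one at B3LYP/def2-SVP less 4.5 kcal/mol, give or take 2.4 kcal/mol, that span's farthest reach from its median; the margin is on the shift between the two levels alone, not on how accurate either level is. For this step the rule yields -51.0 kcal/mol less 4.5 kcal/mol, that is -55.5 kcal/mol, where B3LYP-D3(BJ)/def2-SVP gives -56.0 kcal/mol, 0.5 kcal/mol away, inside the margin.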